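On the board stands what the forecaster saw: `COc1ccc([C:4]2=[C:1](C)[C:6](=[O:2])[C:3](=[O:8])[O:5]2)cc1>>COc1ccc([C:4]([C:1](C)=[C:6]=[O:2])=[O:5])cc1.[C-:3]#[O+:8]`. As drawn, from left to right, this step is a loss of carbon monoxide from a furan-2,3-dione to an alpha-oxoketene. The forecaster thought of the leaving carbon C3 straight away. We can read its surroundings off the drawing. C3 sits in a ring of five atoms between O5 and C6, and it carries O8. Two bonds break, O5-C3 and C3-C6, and both of them end on C3. C3 leaves with O8 as carbon monoxide. Of the atoms left behind, O5-C4 rises to a double bond, C6-C1 rises to a double bond, and C1-C4 drops to a single bond. The para-methoxyphenyl group stands on C4, and C1 keeps its methyl group throughout.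

Let us follow the forecaster through the two bonds on C3. The forecaster reasoned that O5-C3 would be the weaker and more polarised of the two. It argued that the para-methoxyphenyl group on C4 would push electron density toward O5. The forecaster expected O5-C3 to stretch considerably further than C3-C6 at the transition state. C3-C6 should lag, since the C1-C6 double bond would have to form as the delocalisation of the ring collapsed. The forecaster guessed both lengths on that footing, and it judged the carbon-carbon bond to be the shorter of the two.

Then comes the question of height. The forecaster reasoned that conjugation in the ring would be sacrificed. It argued that two bonds would be partly broken before the carbon-oxygen triple bond was gained. It expected the donating aryl group and the stability of both fragments to lower the barrier. The forecaster guessed one figure for the barrier from that balance. One last question concerns the place of the saddle point on the path. The forecaster assumed a step that would cost enthalpy and still end in stabilised products. It concluded that the transition state would be central.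

Now we turn to the calculation, and we take the geometry to begin with. We start in the ring, with O5-C3 at 1.38 Å at the reactant end of the path and C3-C6 at 1.55 Å. Moving to the transition state, we find O5-C3 at 2.13 Å at the transition state. The forecast of 2.05 Å for O5-C3 is 0.08 Å shorter than the calculated value and counts as a hit. The carbon-carbon bond on the same atom shows C3-C6 at 2.17 Å. The forecast of 1.85 Å for C3-C6 is 0.32 Å shorter than the calculated value. The optimised structure has a single imaginary frequency of 202i cm-1. How do the two bonds share that motion? O5-C3 makes up 35% of the stretching of the two breaking bonds in the imaginary mode, and C3-C6 makes up 65% of the stretching of the two breaking bonds in the imaginary mode.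

Now for the height of the climb. What follows is enthalpy at ωB97M-V/def2-TZVP on geometries from B3LYP-D3(BJ)/def2-SVP in the gas phase wherever nothing else is named, with each barrier counted from the minimum at the reactant end of the path. Over the whole step the calculation has a reaction energy of 16.5 kcal/mol in enthalpy between the minima at the two ends of the path at ωB97M-V/def2-TZVP//B3LYP-D3(BJ)/def2-SVP in the gas phase. We can set several functionals side by side for the climb itself. The barrier in enthalpy above the minimum at the reactant end of the path in the gas phase, always with the saddle point and the minima on both sides as optimised at B3LYP-D3(BJ)/def2-SVP, comes to 34.6 kcal/mol at B3LYP-D3(BJ)/def2-SVP, 32.6 kcal/mol at B3LYP-D3(BJ)/6-31G(d), 38.4 kcal/mol at PBE0-D3(BJ)/def2-TZVP, 38.4 kcal/mol at ωB97X-D/def2-SVP and 31.8 kcal/mol at ωB97M-V/def2-TZVP. The blind forecast of 32.0 kcal/mol for the barrier in enthalpy above the minimum at the reactant end of the path at ωB97M-V/def2-TZVP//B3LYP-D3(BJ)/def2-SVP in the gas phase lies 0.2 kcal/mol over the calculated value and counts as a hit.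

What remains is the look of the transition state, and for that we go to the electrons. The bond orders are of Wiberg's kind, in the IAO basis and the charges are IAO charges, at B3LYP-D3(BJ)/def2-SVP. For the two bonds on C3, the bond order of C3-C6 at the transition state, 0.29, is larger than that of O5-C3, 0.21. O5-C3 has made 80% of its change in bond order at the transition state, and C3-C6 has made 67% of its change in bond order. On average the two breaking bonds stand at 74% of their change in bond order. The two breaking bonds come with a synchronicity of 0.92 at the transition state. The leaving fragment holds C3-O8 with a bond order of 2.41 at the transition state, and the ketene end holds C6-O2 with a bond order of 1.97. The atoms left behind show O5-C4 with a bond order of 1.59, C6-C1 with a bond order of 1.46 and C1-C4 with a bond order of 1.16. The carbon that departs carries a charge of 0.47 e on C3 at the reactant end of the path and a charge of 0.24 e on C3 at the transition state. Its neighbour in the ring carries a charge of 0.28 e on C6 at the reactant end of the path and a charge of 0.43 e on C6 at the transition state. Along the path the bonds change in one stage. Along the path O5-C3 changes before C3-C6. The blind forecast that the transition state would be central does not hold: the saddle point is late.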